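Start with the groups in `CC/[CH:1]=[CH:6]/[CH:4]=[CH2:5].CO/[CH:3]=[CH:2]/C#N>>CC[C@H:1]1[CH:6]=[CH:4][CH2:5][C@@H:2](C#N)[C@@H:3]1OC`: an ethyl group sits on C1, at one end of the chain C1, C6, C4, C5, while C5 is a bare methylene end and C6 and C4 carry only hydrogen. In the other molecule, a cyano group sits on C2 and a methoxy group on C3.

Which bonds must change? New bonds form at C5-C2 and C1-C3. C4-C6 rises to a double bond, and C5-C4, C6-C1 and C2-C3 each drop to a single bond. The reacting atoms form a ring of six atoms at the transition state, which is endo with the cyano group as reference. As drawn, from left to right, this step is a Diels-Alder reaction.

What might one forecast from these groups alone? The forecaster reasoned that the cyano group would lower the empty orbital of the alkene. It reasoned that the methoxy group would blunt that activation. It thought that the ethyl group would raise the occupied orbital of the diene. It judged the barrier from that balance. The forecaster reasoned that turning two pi bonds into two sigma bonds would release much energy. It expected the new ring to give some of that back.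

How high is the barrier, then? What follows is electronic energy at ωB97M-V/def2-TZVP on geometries from B3LYP-D3(BJ)/def2-SVP in the gas phase, with each barrier counted from the separated molecules, wherever nothing else is named. For this saddle point the calculation gives a 26.7 kcal/mol barrier in electronic energy above the separated molecules at ωB97M-V/def2-TZVP//B3LYP-D3(BJ)/def2-SVP in the gas phase. Concerning that height, the blind forecast of 20.0 kcal/mol for the barrier in electronic energy above the separated molecules at ωB97M-V/def2-TZVP//B3LYP-D3(BJ)/def2-SVP in the gas phase lies 6.7 kcal/mol under the calculated value.

Does the count depend on where it starts? The two partners can also meet in a complex, and from that minimum the climb comes to a 28.1 kcal/mol barrier in electronic energy above the complex of the two partners at ωB97M-V/def2-TZVP//B3LYP-D3(BJ)/def2-SVP in the gas phase.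

How far apart do the two zeros lie on the level that made the geometries? Counted from the complex of the two partners the barrier in electronic energy at B3LYP-D3(BJ)/def2-SVP in the gas phase is 2.3 kcal/mol higher than counted from the separated molecules. One caution: in a basis of this size each partner borrows the other's basis functions once the two are close, which lowers the complex and the transition state by a few kcal/mol against the separated molecules (basis-set superposition).

What does the level of theory do once the structures stay fixed? Keeping the structures of the saddle point and of the minima on both sides as B3LYP-D3(BJ)/def2-SVP gave them, the barrier in electronic energy above the separated molecules in the gas phase is 20.7 kcal/mol at B3LYP-D3(BJ)/def2-SVP, 31.2 kcal/mol at B3LYP/6-31G(d), 18.8 kcal/mol at PBE0-D3(BJ)/def2-SVP, 24.4 kcal/mol at ωB97X-D/def2-SVP and 26.7 kcal/mol at ωB97M-V/def2-TZVP.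

How does each level stand against the one that made the geometries? Taken one at a time, with B3LYP-D3(BJ)/def2-SVP as the reference, B3LYP/6-31G(d)//B3LYP-D3(BJ)/def2-SVP gives a barrier, counted from the separated molecules, that is 10.5 kcal/mol higher, in electronic energy in the gas phase. Next, with B3LYP-D3(BJ)/def2-SVP as the reference, PBE0-D3(BJ)/def2-SVP//B3LYP-D3(BJ)/def2-SVP gives a barrier, counted from the separated molecules, that is 1.9 kcal/mol lower, in electronic energy in the gas phase. Then, with B3LYP-D3(BJ)/def2-SVP as the reference, ωB97X-D/def2-SVP//B3LYP-D3(BJ)/def2-SVP gives a barrier, counted from the separated molecules, that is 3.7 kcal/mol higher, in electronic energy in the gas phase.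

Where does the step lead? The step has a reaction energy of -40.0 kcal/mol in electronic energy between the separate, relaxed molecules of the two sides at ωB97M-V/def2-TZVP//B3LYP-D3(BJ)/def2-SVP in the gas phase. The blind forecast of -38.0 kcal/mol for the reaction energy in electronic energy between the separate, relaxed molecules of the two sides at ωB97M-V/def2-TZVP//B3LYP-D3(BJ)/def2-SVP in the gas phase lies 2.0 kcal/mol over the calculated value and counts as a hit. The path has a reaction energy of -31.5 kcal/mol in electronic energy between the minima at the two ends of the path at ωB97M-V/def2-TZVP//B3LYP-D3(BJ)/def2-SVP in the gas phase. The path also has a reaction energy of -26.6 kcal/mol in electronic energy between the minima at the two ends of the path at B3LYP-D3(BJ)/def2-SVP in the gas phase.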